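`C[N:9](C[CH:2]=[CH2:4])[C:8](=O)O`

Straight from the drawing: N9 carries a methyl group, an allyl chain and the carboxyl carbon C8, and the allyl chain ends in the alkene carbons C2 and C4: `C[N:9](C[CH:2]=[CH2:4])[C:8](=O)O>>C[N:9]1C[CH:2]1[CH2:4][C:8](=O)O`. A carbon-carbon bond forms, a carbon-nitrogen bond forms, a carbon-nitrogen bond breaks and a carbon-carbon double bond becomes a single bond: this step and the other members of its class, steps that start from one molecule, taken from two public data sets and computed anew, share this pattern of bonds. Membership goes by the changing bonds and by which of them share an atom, not by what else the molecule bears; the largest member has 10 non-hydrogen atoms. The reactant is a carbamic acid: C8 is bonded to N9 and bears the carbonyl oxygen and the hydroxyl group. C2 is the inner alkene carbon, with one hydrogen and a methylene link back to N9. C4 is the terminal alkene carbon, a bare methylene end with two hydrogens. Now the changes, read straight off the labels. N9-C8 breaks, so the carboxyl carbon comes off nitrogen. C8-C4 forms, which hangs the carboxyl group on the terminal carbon. N9-C2 forms, joining nitrogen to the inner alkene carbon. C2-C4 drops to a single bond. New in the product is a three-membered ring, an aziridine, closed from nitrogen, the link methylene and the inner carbon. N9 is now a ring nitrogen bearing the methyl group; C2 bears one hydrogen and the new side chain, with C4 as a methylene between the ring and the carboxylic acid at C8. Gas phase, electronic energies, barriers from the minimum at the reactant end of the path; the geometries come from B3LYP-D3(BJ)/def2-SVP. 76.1 kcal/mol at B3LYP/def2-SVP, 75.5 kcal/mol at B3LYP-D3(BJ)/def2-SVP: this step's barrier moves by -0.6 kcal/mol between the two. In its class, 182 steps computed alike, the same change comes to -0.7 kcal/mol in the median and to between -1.8 kcal/mol and +0.2 kcal/mol in eight of ten: this step lies inside that span. Here the allowance outweighs the class's median move, -0.7 kcal/mol; for a next step of this class computed alike, add the class's median to its barrier at B3LYP/def2-SVP and allow 1.1 kcal/mol either way for the barrier at B3LYP-D3(BJ)/def2-SVP: it held in eight of ten or more of these steps. Taken as it is, this step's barrier at B3LYP/def2-SVP misses the one at B3LYP-D3(BJ)/def2-SVP by 0.6 kcal/mol; the sum with the median, 75.4 kcal/mol, is 0.1 kcal/mol off, within the allowance. This step is itself among the 182 steps counted.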